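`FC(F)(F)c1cccc([C:6]2=[CH:3][CH2:9][N:8]=[N:5][CH2:1]2)c1`

In the ring of the reactant, C6 carries the aryl group, and that group bears a trifluoromethyl substituent in the meta position. C3, the neighbour of C6, carries one hydrogen and is joined to C6 by the ring's carbon-carbon double bond. C9, the next ring atom beyond C3, is a methylene carbon bound to N8. C1, on the other side of C6, is a methylene carbon bound to N5. N8 and N5 are joined by a double bond, so the six ring atoms run C6, C3, C9, N8, N5, C1 and back to C6. The aryl group thus stands on a reacting atom itself, and the two nitrogens carry no substituent.

Written with these labels, the step is `FC(F)(F)c1cccc([C:6]2=[CH:3][CH2:9][N:8]=[N:5][CH2:1]2)c1>>FC(F)(F)c1cccc([C:6]([CH:3]=[CH2:9])=[CH2:1])c1.[N:8]#[N:5]`. As drawn, from left to right, this step is a retro-Diels-Alder loss of dinitrogen from a 3,6-dihydropyridazine to a diene.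

Two bonds break, C9-N8 and C1-N5. N5-N8 rises to a triple bond and leaves as dinitrogen. C9-C3 rises to a double bond, C6-C1 rises to a double bond, and C3-C6 drops to a single bond. The aryl group stays on C6, which becomes an inner carbon of the four-carbon chain C1, C6, C3, C9.

The forecaster expected the motion to stay concerted, with the second scission following within the same descent and the path running in a single stage. The aryl group should break the symmetry of the two scissions. The forecaster reasoned that stretching C9-N8 would build electron density at C9, and that this density could spread over C9, C3 and C6 into the aryl ring. Stretching C1-N5 would give an allylic fragment of C1, C6 and C3 with the aryl group on its central carbon, where conjugation should be less effective. The forecaster concluded that C9-N8 would change ahead of C1-N5 along the path. The forecaster judged that the trifluoromethyl group would be too remote to alter this ordering. The forecaster assumed that both carbon-nitrogen bonds would have to stretch and that the azo unit would have to shorten. The transition state was expected to lie central on the path. The forecaster thought that aryl conjugation would lower the cost of the step slightly.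

Three things now need numbers: the place of the saddle point, its height and the sequence of the two scissions. The path is followed from the reactant end toward the product end. The level is B3LYP-D3(BJ)/def2-SVP in the gas phase and the energies are given in electronic energy, unless something else is named; a barrier is counted from the minimum at the reactant end of the path. By bond order is meant the Wiberg bond order in the IAO basis.

Where on the path does the highest point stand? The transition state lies at 28% of the stretch of the path in which the bonds change. What do the two breaking bonds look like at that point? 28% into the stretch of the path in which the bonds change, the electronic energy at B3LYP-D3(BJ)/def2-SVP in the gas phase stands at 9.9 kcal/mol above the minimum at the reactant end of the path; C9-N8 is 1.88 Å long (bond order 0.55), C1-N5 is 1.79 Å long (0.61).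

How high is the climb to this point? The calculation gives a 9.9 kcal/mol barrier in electronic energy above the minimum at the reactant end of the path at B3LYP-D3(BJ)/def2-SVP in the gas phase. Beside it stands a 12.8 kcal/mol barrier in electronic energy above the minimum at the reactant end of the path at ωB97M-V/def2-TZVP//B3LYP-D3(BJ)/def2-SVP in the gas phase. On the height of the climb, the blind forecast of 28.0 kcal/mol for the barrier in electronic energy above the minimum at the reactant end of the path at B3LYP-D3(BJ)/def2-SVP in the gas phase was 18.1 kcal/mol too high. Turning to the place of the saddle point on the path, the blind forecast that the transition state would be central does not hold: judged by how far the bond changes have come, the transition state is early.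

In what order do C9-N8 and C1-N5 change? C9-N8 reaches half of its change at 33% of the stretch of the path in which the bonds change, and C1-N5 reaches half of its change at 37% of that stretch. The blind forecast that C9-N8 would change before C1-N5 along the path stays open: the calculation does not settle it.

The overall shape of the profile comes next. The forecast that the path would run in one stage holds: the path runs in one stage.

Past the saddle point, the two carbon-nitrogen bonds are again the thing to watch, now on the descent. 76% into the stretch of the path in which the bonds change, the electronic energy at B3LYP-D3(BJ)/def2-SVP in the gas phase stands at 12.7 kcal/mol below the minimum at the reactant end of the path; C9-N8 is 2.34 Å long (bond order 0.10), C1-N5 is 2.30 Å long (0.11). The point at 76% of that stretch is not the path's end: its energy stands 18.1 kcal/mol above the minimum at the product end of the path. The step as a whole carries a reaction energy in electronic energy between the minima at the two ends of the path at B3LYP-D3(BJ)/def2-SVP in the gas phase that comes to -30.8 kcal/mol. For steps of this kind the more reliable ωB97M-V/def2-TZVP puts the reaction energy about 5 kcal/mol lower than B3LYP-D3(BJ)/def2-SVP does, which would make it about -36 kcal/mol for this step.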